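I start at the reactant end, with every bond as drawn. The molecule is `[H]/N=C/[C:9]12O[N:3]1[C:1](C)=[CH:5]2`. I read the connections. C9 carries the imine side chain. C9 is bonded to the oxygen, to N3 and to C5. N3 is bonded to the oxygen, to C9 and to C1. C1 carries the methyl group and is double-bonded to C5. This gives two fused rings. One has three members: C9, the oxygen, N3. The other has four members: C9, N3, C1, C5. The bond they share is C9-N3.

Now the product, `[H]/N=C/[c:9]1o[n:3][c:1](C)[cH:5]1`. It has one ring of five atoms: C9, the oxygen, N3, C1, C5. The side chain and the methyl group stand where they stood. I compare the two drawings. C9-N3 breaks. That is the only bond that is lost, and no new bond appears between atoms that were apart. The oxygen keeps both of its neighbours. The remaining ring bonds are redrawn as those of the five-membered ring.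

I keep my eye on C9-N3. I ask four things. How long is this bond at a given place on the path, and what does that place cost? Where on the path does the transition state lie? How high is the barrier? Does the path run in one go?

I need conventions before any number. For the energies, the level is B3LYP-D3(BJ)/def2-SVP in the gas phase and the energies are given in electronic energy, unless something else is named; a barrier is counted from the minimum at the reactant end of the path. For the bonding, bond orders are Wiberg bond orders in the IAO basis.

I take the question of shape at once: the path has a single stage. One climb, then, and I walk it.

I look at the shared bond at a place near the start of the stretch. In the calculation, at 23% of the stretch of the path in which the bonds change the electronic energy at B3LYP-D3(BJ)/def2-SVP in the gas phase is 11.1 kcal/mol above the minimum at the reactant end of the path, with C9-N3 at 1.64 Å (bond order 0.81).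

Next I want the place where this bond is midway between bonded and parted. Here C9-N3 is half changed at 68% of the stretch of the path in which the bonds change.

Now the top. Where is it? The computed path says that the transition state comes at 82% of that stretch. I want that placed in words too, and judged by how far the bond changes have come, the transition state is late.

How high is the top? The path's own level yields a barrier in electronic energy above the minimum at the reactant end of the path at B3LYP-D3(BJ)/def2-SVP in the gas phase that comes to 24.5 kcal/mol. On the same geometries, a second level yields a barrier in electronic energy above the minimum at the reactant end of the path at ωB97M-V/def2-TZVP//B3LYP-D3(BJ)/def2-SVP in the gas phase that comes to 26.6 kcal/mol.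

One place is left to inspect. I go beyond the top, to the end of the stretch, and look again at the distance between C9 and N3. There, at 98% of the stretch of the path in which the bonds change the electronic energy at B3LYP-D3(BJ)/def2-SVP in the gas phase is 22.0 kcal/mol above the minimum at the reactant end of the path, with C9-N3 at 1.99 Å (bond order 0.18).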